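We start with what the forecaster had in front of it: the structures, the bonds that change and the question asked, with none of the calculation's numbers. Let us put the same thing on the board: `C(O)[C:4]1[C@H]([C@@H](C[C:1](O)[CH:5]=1)O)O.c1(ccccc1)S([CH:8]=[CH2:7])(=O)=O>>[CH2:7]([CH:8]S(c1ccccc1)(=O)=O)[C@@:1]1(O)C[C@@H](O)[C@@H]([C:4](CO)=[CH:5]1)O`. As drawn, the step is an attack of a carbon radical on an alkene that carries an acceptor group.

Before anyone reasons, we read the drawing. The substrate is a six-membered carbon ring. C1 carries a hydroxyl group and is bonded to C5, and C4 carries the hydroxymethyl group. In the phenyl vinyl sulfone, C8 bears the sulfonyl group and C7 is the methylene end. Between the two sides of the drawing, C1-C7 forms and C7-C8 drops to a single bond. The product has its radical carbon at C8, beside the sulfonyl group.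

Now we let the forecaster speak. The forecaster reasoned that the radical at C1 was tertiary, allylic and oxygen-substituted. The forecaster thought that the hydroxyl lone pair would make the radical electron-rich, and that the sulfone would lower the alkene's acceptor orbital. It expected this polar match to lower the barrier. The forecaster argued that allylic delocalisation would be largely lost as C1 pyramidalised. It reasoned that substitution at C1 would add some hindrance, and that attack at the open terminal methylene would keep this limited. Contacts between the hydroxyl groups and the sulfonyl oxygens might stabilise the pair before reaction, and some of them could persist at the saddle point. Tightening the pair should cost a little free energy through lost soft motions. The forecaster concluded that these terms would fix a value for the free energy barrier. It expected the stabilised radical to place the transition state somewhat later than for a reactive alkyl radical. It reasoned that the transition state should be early enough for the forming bond to remain long.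

Now we turn to the calculation. A neural network potential named OrbMol v2 provided the geometries and energies. Barriers count from the partners' complex, as gas-phase free energy (298 K and 1 atm, low modes treated after Grimme).

How high is the climb? This addition carries a 17.2 kcal/mol barrier. The blind forecast of 11.0 kcal/mol for the barrier proved 6.2 kcal/mol too low. For the balance of the step we write down a reaction energy of 4.0 kcal/mol, from the first minimum to the last. The start is one located arrangement of the partners, in one conformer, which need not be the lowest.

Next we go through the geometries, one picture at a time. On the reactant side the ring has C5-C1 measuring 1.38 Å at the start of the path beside C4-C5 of length 1.39 Å at the reactant end. The vinyl group of the sulfone has C7-C8 of length 1.32 Å at the start of the path. The product shows C1-C7 of length 1.57 Å in the path's last minimum, with C7-C8 at 1.48 Å at the path's product end. Its ring has C5-C1 at 1.51 Å at the path's end beside C4-C5 measuring 1.33 Å at the path's end.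

Between these two pictures we set the saddle point. At the saddle point the ring has C5-C1 of length 1.45 Å at the saddle point beside C4-C5 at 1.34 Å in the transition structure. The vinyl group there has C7-C8 at 1.37 Å at the saddle point.

What remains on the board is the new bond. The transition state shows C1-C7 of length 2.10 Å at the saddle. The forecast of 2.27 Å for C1-C7 proved 0.17 Å too long. The potential aims to copy ωB97M-V/def2-TZVPD.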